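Look first at what sits on the reacting atoms. In `CC(=O)/[CH:9]=[N+:5](\C)[CH2-:3]` C9 carries an acetyl group, N5 carries a methyl group and a positive charge, and C3 is a methylene end with the negative charge. In `COC(=O)O[CH:6]=[CH2:2]` C6 carries the methoxycarbonyloxy group through its oxygen, and C2 has nothing but hydrogens. What must happen to these two molecules? The product is a ring of five atoms with one nitrogen in it.

You can close that ring in two ways. One way keeps the substituted carbons C9 and C6 apart, and its endo path is `CC(=O)/[CH:9]=[N+:5](\C)[CH2-:3].COC(=O)O[CH:6]=[CH2:2]>>COC(=O)O[C@H:6]1[CH2:3][N:5](C)[C@@H:9](C(C)=O)[CH2:2]1`. Here C9-C2 forms and C3-C6 forms, giving `COC(=O)O[C@@H]1C[C@H](C(C)=O)N(C)C1`. The other way joins the substituted carbons to each other, and its endo path is `C/[N+:5]([CH2-:3])=[CH:9]\[C:7](C)=O.COC(=O)O[CH:6]=[CH2:2]>>COC(=O)O[C@@H:6]1[C@H:9]([C:7](C)=O)[N:5](C)[CH2:3][CH2:2]1`. There C9-C6 forms and C3-C2 forms, giving `COC(=O)O[C@H:6]1[CH2:2][CH2:3][N:5](C)[C@H:9]1[C:7](C)=O`. Either way C2-C6 and N5-C9 each drop to a single bond. Each way also comes in two shapes. In the endo shape the methoxycarbonyloxy group on the alkene points to the side of the dipole's middle atom, and in the exo shape it points away from it. That gives you four paths: endo apart, exo apart, endo bonded and exo bonded.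

Which would you bet on from the structures alone? The forecaster reasoned that the acetyl group would draw charge out of the dipole and that the oxygen on C6 would push charge into the alkene. The forecaster thought that C2 would therefore bond to C9 and C3 to C6. The forecaster argued that this pairing would also keep the two substituents away from each other. The two bonded paths should lie above both apart paths, because they would run against that charge match and would put the substituents on adjacent ring carbons. Between the apart paths, the endo path was expected to come lowest through a favourable contact of the acetyl carbonyl with the alkene. Between the bonded paths, the forecaster expected that the exo path would lie below the endo path because the endo path would press the two substituents against each other.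

Now for the barriers: unless something else is named, an energy here is an electronic energy at ωB97M-V/def2-TZVP on geometries from B3LYP-D3(BJ)/def2-SVP in the gas phase and a barrier is counted from the separated molecules. The blind forecast that the barriers would rise in the order the endo substituted carbons apart path, the exo substituted carbons apart path, the exo substituted carbons bonded path and the endo substituted carbons bonded path does not hold: in rising order of the barrier in electronic energy above the separated molecules at ωB97M-V/def2-TZVP//B3LYP-D3(BJ)/def2-SVP in the gas phase: the endo substituted carbons bonded path, 1.0 kcal/mol; the endo substituted carbons apart path, 3.5 kcal/mol, and the exo substituted carbons apart path, 3.7 kcal/mol, and the exo substituted carbons bonded path, 3.9 kcal/mol, about the same.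

Put the two endo paths side by side. The endo substituted carbons bonded path is favoured over the endo substituted carbons apart path, of the paths computed, and the barrier in electronic energy above the separated molecules at ωB97M-V/def2-TZVP//B3LYP-D3(BJ)/def2-SVP in the gas phase of the endo substituted carbons apart path lies 2.5 kcal/mol above that of the endo substituted carbons bonded path. Over all four paths the calculation finds a range of 2.9 kcal/mol between the lowest and the highest value of the barrier in electronic energy above the separated molecules at ωB97M-V/def2-TZVP//B3LYP-D3(BJ)/def2-SVP in the gas phase in the series.

How far have the new bonds come at each transition state? To answer that, by bond order is meant the Wiberg bond order in the IAO basis, at B3LYP-D3(BJ)/def2-SVP. Here the transition state is early in all four paths.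

Start from the endo apart path. C3-C6 at the transition state of the endo substituted carbons apart path, 2.23 Å, is shorter than C9-C2, 2.45 Å. There the two forming bonds have made 30% of their change in bond order on average at the transition state of the endo substituted carbons apart path, and the optimised structure has a synchronicity of 0.86 at the transition state of the endo substituted carbons apart path.

Now turn to the exo apart path. C9-C2 at the transition state of the exo substituted carbons apart path, 2.41 Å, is longer than C3-C6, 2.26 Å. In this structure the two forming bonds have made 31% of their change in bond order on average at the transition state of the exo substituted carbons apart path, and you find a synchronicity of 0.90 at the transition state of the exo substituted carbons apart path.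

What about the endo bonded path? C9-C6 at the transition state of the endo substituted carbons bonded path, 2.52 Å, is longer than C3-C2, 2.16 Å. At this saddle point the two forming bonds have made 32% of their change in bond order on average at the transition state of the endo substituted carbons bonded path, and the computed structure has a synchronicity of 0.76 at the transition state of the endo substituted carbons bonded path.

And the exo bonded path? C3-C2 at the transition state of the exo substituted carbons bonded path, 2.26 Å, is shorter than C9-C6, 2.48 Å. Here the two forming bonds have made 30% of their change in bond order on average at the transition state of the exo substituted carbons bonded path, and you read a synchronicity of 0.84 at the transition state of the exo substituted carbons bonded path.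

What energy does closing the ring come to on each path? The first figure is a reaction energy on the endo substituted carbons apart path of -62.6 kcal/mol in electronic energy between the separate, relaxed molecules of the two sides at ωB97M-V/def2-TZVP//B3LYP-D3(BJ)/def2-SVP in the gas phase. Beside it stands a reaction energy on the exo substituted carbons apart path of -61.9 kcal/mol in electronic energy between the separate, relaxed molecules of the two sides at ωB97M-V/def2-TZVP//B3LYP-D3(BJ)/def2-SVP in the gas phase. Then comes a reaction energy on the endo substituted carbons bonded path of -61.5 kcal/mol in electronic energy between the separate, relaxed molecules of the two sides at ωB97M-V/def2-TZVP//B3LYP-D3(BJ)/def2-SVP in the gas phase. The fourth figure is a reaction energy on the exo substituted carbons bonded path of -62.4 kcal/mol in electronic energy between the separate, relaxed molecules of the two sides at ωB97M-V/def2-TZVP//B3LYP-D3(BJ)/def2-SVP in the gas phase.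

You can also ask for the barriers at the level that supplied the geometries. There you meet a -0.1 kcal/mol barrier in electronic energy above the separated molecules at B3LYP-D3(BJ)/def2-SVP in the gas phase on the endo substituted carbons apart path. Next comes a 0.3 kcal/mol barrier in electronic energy above the separated molecules at B3LYP-D3(BJ)/def2-SVP in the gas phase on the exo substituted carbons apart path. The third value is a -4.7 kcal/mol barrier in electronic energy above the separated molecules at B3LYP-D3(BJ)/def2-SVP in the gas phase on the endo substituted carbons bonded path. The fourth value is a -1.0 kcal/mol barrier in electronic energy above the separated molecules at B3LYP-D3(BJ)/def2-SVP in the gas phase on the exo substituted carbons bonded path.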